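`C[C:4]1(C)[C:1](=O)[O:7][C@H:2]1c1cccc([N+](=O)[O-])c1`

The bonds to name are C4-C1, C2-O7, C4-C2 and O7-C1, all of them in `C[C:4]1(C)[C:1](=O)[O:7][C@H:2]1c1cccc([N+](=O)[O-])c1>>C[C:4](C)=[CH:2]c1cccc([N+](=O)[O-])c1.O=[C:1]=[O:7]`.

The step drawn here, read from left to right, is a loss of carbon dioxide from a beta-lactone ([2+2] cycloreversion to an alkene).

What is the starting molecule? The reactant `C[C:4]1(C)[C:1](=O)[O:7][C@H:2]1c1cccc([N+](=O)[O-])c1` holds a four-membered ring of C4, C1, O7 and C2.

What sits at each ring atom? C1 is the carbonyl carbon, with a double bond to an oxygen outside the ring. O7 is the ring oxygen, joined to C1 and C2 by single bonds, and these two atoms form the ester link of the lactone. C4 carries two methyl groups and bears no hydrogen. C2 is the stereocentre: it carries one hydrogen and a phenyl ring with a nitro group in the meta position.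

Which bonds break? C4-C1 breaks, and this parts the carbonyl carbon from the carbon with the two methyl groups. C2-O7 breaks, and this parts the ring oxygen from the carbon with the phenyl ring. These two bonds are opposite edges of the ring, so the ring comes apart into two pieces: C1 with both its oxygens, and C4 with C2.

Which bonds remain and change? C4-C2 rises to a double bond. O7-C1 rises to a double bond.

What comes out? The alkene `C[C:4](C)=[CH:2]c1cccc([N+](=O)[O-])c1` has its new double bond between C4, with the two methyl groups, and C2, with its hydrogen and the phenyl ring. The second product, `O=[C:1]=[O:7]`, is carbon dioxide, with C1 now doubly bonded to both oxygens.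

Both barriers count from the reactant at its lowest located minimum, at B3LYP-D3(BJ)/def2-SVP in the gas phase, with geometries and harmonic frequencies of that level; in this class one molecule passes through the saddle point.

The energy that vibrations keep at absolute zero, the zero-point energy, differs between starting point and saddle point: that difference is added.

In electronic energy 38.9 kcal/mol, with zero-point energy 36.3 kcal/mol: this reaction's correction comes to -2.6 kcal/mol.

Over 170 counted reactions of the class: a median of -2.4 kcal/mol, -2.8 kcal/mol to -2.0 kcal/mol for four in five.

For a further reaction of the class: its electronic barrier less 2.4 kcal/mol, margin 0.4 kcal/mol: enough in at least four of five counted reactions.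

What the median correction gives here, 36.5 kcal/mol, misses the computed 36.3 kcal/mol by 0.2 kcal/mol: inside the margin.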